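The path begins at its reactant end, where all bonds stand as drawn in `[C-]#[N+]c1cccc(COC(C)=O)c1`. With the reacting atoms labelled, the step is `CC(=O)OCc1ccc[c:3]([N+:5]#[C-:2])c1>>CC(=O)OCc1ccc[c:3]([C:2]#[N:5])c1`. As drawn, from left to right, this step is a rearrangement of an isocyanide to a nitrile. The reactant is built on a benzene ring of six carbon atoms, and C3 is one of them. Two substituents stand on this ring. At C3 sits the isocyano group: C3 is bonded to N5, N5 carries a triple bond to C2, and C2 is the terminal atom of the group. As drawn, N5 bears a formal positive charge and C2 a formal negative charge, and the molecule as a whole is neutral. The second substituent is a methylene group joined through oxygen to an acetyl group, which makes it an acetate ester. The ring carbon that holds this methylene group is separated from C3 by one ring carbon bearing hydrogen, and the two substituents are therefore meta to each other. Both ring carbons directly next to C3 carry hydrogen. In the product, `CC(=O)OCc1ccc[c:3]([C:2]#[N:5])c1`, the same ring and the same ester group appear, and C3 carries a cyano group: C3 is bonded to C2, C2 carries a triple bond to N5, and N5 is the terminal atom. This structure is drawn with formal charges on neither atom. Comparing the two ends, C3-C2 forms and C3-N5 breaks. These are the one bond formed and the one bond broken in the step. A triple bond between the two atoms of the group is drawn on both sides. Reactant and product are isomers, with one molecule going to one molecule and the same atoms at both ends. C3 is the atom at which the exchange happens: it holds its two ring neighbours on both sides, and its third partner changes from N5 to C2. The two-atom group thereby stands reversed on the ring, with its formerly terminal atom attached and its formerly attached atom terminal. The ester group lies outside the labelled atoms and appears identically at both ends of the step. Counted from the minimum at the reactant end of the path, the energies are electronic, at B3LYP-D3(BJ)/def2-SVP in the gas phase; how far a bond has come is measured by the share made of its change in Wiberg bond order from end to end of the path. The barrier comes to 42.1 kcal/mol, the reaction energy to -19.3 kcal/mol. The saddle point has C3-C2 at 1.64 Å (bond order 0.69) and C3-N5 at 1.79 Å (bond order 0.45). On the mean the two forming and breaking bonds have come 61% of their way at the saddle point; the 195 steps of its class computed alike show a median of 61%, eight of ten between 53% and 62%: this step lies at that median. Beside two other classes computed alike, from the most downhill on, each with its median reaction energy and the median of how far the bonds have come at its saddle points: 57 steps of the kind a 1,3-dipolar cycloaddition of an azomethine imine to an alkyne: -58.7 kcal/mol, 24%; this step's own class, 195 steps: -19.3 kcal/mol, 61%; 32 steps of the kind a [2+2] cycloreversion of a cyclobutanone to a ketene and an alkene: +22.7 kcal/mol, 52%.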